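Start with the groups around the reacting atoms in `C/[N:4]=[N+:6](\C)[N-:3]C(=O)C(F)(F)F.COC[C:2]#[CH:9]>>COC[C:2]1=[CH:9][N:4](C)[N:6](C)[N:3]1C(=O)C(F)(F)F`. What sits where? The azimine is a chain of three nitrogens: N4 carries a methyl group, the central N6 carries a second methyl group and the formal positive charge, and N3 carries the formal negative charge and the trifluoroacetyl group. On the alkyne, C2 carries the methoxymethyl group and C9 carries a hydrogen. So the two ends of the nitrogen chain face the two ends of the alkyne, each with its own substituents.

What has to change? Two bonds form, N4-C9 and N3-C2, so the hydrogen-bearing carbon is bonded to the methyl-bearing end of the chain, and the carbon with the ether side chain is bonded to the acylated nitrogen. N4-N6 drops to a single bond, and C9-C2 is drawn as a double bond in the product. The product has a five-membered ring made of C2, C9, N4, N6 and N3.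

The step drawn here, read from left to right, is a 1,3-dipolar cycloaddition of an azimine to an alkyne.

The saddle point and the minima on both sides were optimised at B3LYP-D3(BJ)/def2-SVP in the gas phase, and at that saddle point the reacting atoms form a ring of five atoms. Two questions are open for you now. How high is the barrier, and what number does each other level give on those same geometries?

Barriers are counted from the separated molecules; unless something else is named they are given in electronic energy, in the gas phase, at B3LYP-D3(BJ)/def2-SVP. For this step the calculation gives a barrier in electronic energy above the separated molecules at B3LYP-D3(BJ)/def2-SVP in the gas phase that comes to 3.5 kcal/mol. Beside it stands a reaction energy of -66.7 kcal/mol in electronic energy between the separate, relaxed molecules of the two sides at B3LYP-D3(BJ)/def2-SVP in the gas phase.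

Every further level is a single point on those geometries. Take B3LYP/6-31G(d) to begin with. What comes out there? On those geometries you get a barrier in electronic energy above the separated molecules at B3LYP/6-31G(d)//B3LYP-D3(BJ)/def2-SVP in the gas phase that comes to 11.4 kcal/mol, and alongside it comes a reaction energy of -57.4 kcal/mol in electronic energy between the separate, relaxed molecules of the two sides at B3LYP/6-31G(d)//B3LYP-D3(BJ)/def2-SVP in the gas phase. Set against B3LYP-D3(BJ)/def2-SVP, B3LYP/6-31G(d)//B3LYP-D3(BJ)/def2-SVP raises the barrier, counted from the separated molecules, by 8.0 kcal/mol, both in electronic energy in the gas phase.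

Now keep that basis set and turn to B3LYP-D3(BJ)/6-31G(d). Here you read a barrier in electronic energy above the separated molecules at B3LYP-D3(BJ)/6-31G(d)//B3LYP-D3(BJ)/def2-SVP in the gas phase that comes to 2.6 kcal/mol, together with a reaction energy of -65.3 kcal/mol in electronic energy between the separate, relaxed molecules of the two sides at B3LYP-D3(BJ)/6-31G(d)//B3LYP-D3(BJ)/def2-SVP in the gas phase. Set against B3LYP-D3(BJ)/def2-SVP, B3LYP-D3(BJ)/6-31G(d)//B3LYP-D3(BJ)/def2-SVP moves the barrier, counted from the separated molecules, by 0.9 kcal/mol, which counts as about the same, both in electronic energy in the gas phase.

Two levels remain, ωB97X-D/6-311+G(d,p) and ωB97X-D/def2-TZVP, and you can take them one basis set after the other. What does the first of them give? You find a barrier in electronic energy above the separated molecules at ωB97X-D/6-311+G(d,p)//B3LYP-D3(BJ)/def2-SVP in the gas phase that comes to 10.2 kcal/mol, next to a reaction energy of -63.6 kcal/mol in electronic energy between the separate, relaxed molecules of the two sides at ωB97X-D/6-311+G(d,p)//B3LYP-D3(BJ)/def2-SVP in the gas phase. Set against B3LYP-D3(BJ)/def2-SVP, ωB97X-D/6-311+G(d,p)//B3LYP-D3(BJ)/def2-SVP raises the barrier, counted from the separated molecules, by 6.7 kcal/mol, both in electronic energy in the gas phase.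

And the second? On the same geometries it comes out with a barrier in electronic energy above the separated molecules at ωB97X-D/def2-TZVP//B3LYP-D3(BJ)/def2-SVP in the gas phase that comes to 12.5 kcal/mol, and with a reaction energy of -61.7 kcal/mol in electronic energy between the separate, relaxed molecules of the two sides at ωB97X-D/def2-TZVP//B3LYP-D3(BJ)/def2-SVP in the gas phase. Set against B3LYP-D3(BJ)/def2-SVP, ωB97X-D/def2-TZVP//B3LYP-D3(BJ)/def2-SVP raises the barrier, counted from the separated molecules, by 9.1 kcal/mol, both in electronic energy in the gas phase.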